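Trust nothing yet beyond the drawing: `C[C:8](=[S:4])[O:2][c:5]1cccc(-c2ccccc2Cl)c1>>C[C:8]([S:4][c:5]1cccc(-c2ccccc2Cl)c1)=[O:2]`. C8 carries a methyl group, a double bond to S4 and a single bond to O2. O2 is joined to C5, a carbon of a benzene ring. Both ring neighbours of C5 bear hydrogen, and meta to C5 the ring carries a second benzene ring, which has a chlorine next to the bond between the two rings.

The step drawn here, read from left to right, is a 1,3 shift of an aryl group from oxygen to sulfur in O-aryl thiono compounds.

The drawing demands that C5-S4 forms and C5-O2 breaks, while O2-C8 rises to a double bond and C8-S4 drops to a single bond. That leaves open questions the structures cannot settle. How stretched are the two bonds at C5 at the saddle point? How far has each one come? Which way does charge move? How high is the climb, and where does it end?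

Begin with lengths. The starting structure has C5-O2 measuring 1.39 Å at the reactant end of the path. The saddle point has 2.30 Å for C5-S4 and 1.87 Å for C5-O2 at the transition state. The other end of the path has C5-S4 measuring 1.78 Å at the product end of the path.

Lengths alone give no measure of bonding, and that calls for a definition: bond orders are Wiberg bond orders in the IAO basis and charges are IAO charges, at B3LYP-D3(BJ)/def2-SVP. The optimised saddle point has C5-S4 with a bond order of 0.53 at the transition state and C5-O2 with a bond order of 0.43.

Which of the two has come further? C5-S4 stands at 52% of its change in bond order, and C5-O2 stands at 55% of its change in bond order. C5-O2 and C5-S4 are about equally far along at the transition state. One figure for the balance between them is a synchronicity of 0.97 at the transition state.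

Where between reactant and product does the saddle point lie? This is a central transition state, and the path has a single stage.

What of the charge on the two atoms that trade places at C5? Oxygen has -0.28 e on O2 at the reactant end of the path and -0.35 e on O2 at the transition state. Sulfur has -0.14 e on S4 at the reactant end of the path and -0.05 e on S4 at the transition state.

Now the climb. First a convention: unless something else is named, an energy here is an electronic energy at ωB97M-V/def2-TZVP on geometries from B3LYP-D3(BJ)/def2-SVP in the gas phase and a barrier is counted from the reactant at its lowest located minimum. For this step the calculation gives a barrier that comes to 44.0 kcal/mol above the reactant at its lowest located minimum, in electronic energy at ωB97M-V/def2-TZVP//B3LYP-D3(BJ)/def2-SVP in the gas phase.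

Where does the step end? It closes with a reaction energy of -12.4 kcal/mol between the reactant and the product, each at its lowest located minimum, in electronic energy at ωB97M-V/def2-TZVP//B3LYP-D3(BJ)/def2-SVP in the gas phase.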